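Eyes on the board, please: `N#CC[C:2](CC#N)=[S+:5][O-:6].C[C:1]#[C:3]C(F)F>>C[C:1]1=[C:3](C(F)F)[C:2](CC#N)(CC#N)[S:5][O:6]1`.

Two bonds have to be made, C2-C3 and O6-C1. What has to be broken? Nothing outright. C2-S5 drops to a single bond, and C3-C1 drops to a double bond. S5-O6 is drawn as a single bond on both sides of the arrow, and what you see different there is that the formal charges on S5 and O6 are gone.

What do you have on the left? One molecule is `N#CC[C:2](CC#N)=[S+:5][O-:6]`. Its C2 carries two cyanomethyl groups and a double bond to S5, S5 carries a formal positive charge, and O6 on S5 carries a formal negative charge. The other is the alkyne `C[C:1]#[C:3]C(F)F`, where C1 carries a methyl group and C3 a difluoromethyl group.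

Now look at the ends. The chain C2, S5, O6 has C2 and O6 as its ends, and the triple bond has C3 and C1 as its ends. Which end goes to which? The drawing tells you: C2 bonds to C3, the carbon with the difluoromethyl group, and O6 bonds to C1, the carbon with the methyl group. At the saddle point the reacting atoms form a ring of five atoms.

Now the right-hand side, `C[C:1]1=[C:3](C(F)F)[C:2](CC#N)(CC#N)[S:5][O:6]1`. Its ring has five atoms, running C1, C3, C2, S5, O6 and back to C1. What has happened at C2? It had a double bond to S5, and in the product it has four single bonds: to C3, to S5 and to the two cyanomethyl groups. And the alkyne carbons? C1 and C3 now share a double bond in the ring, C1 with its methyl group and O6, C3 with its difluoromethyl group and C2. Sulfur has two single bonds, to C2 and to O6, and the product carries no formal charge. Neither cyano group appears among the bonds that change.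

So you have read the whole change from the drawing. How high is the barrier to it?

Energies are electronic, at B3LYP-D3(BJ)/def2-SVP; the barrier is counted from the complex of the two partners; each number in a solvent rests on single points at the gas-phase geometries and is set against the gas phase; 0.5 kcal/mol or less counts as about the same.

For this step the calculation finds a barrier of 20.2 kcal/mol in the gas phase.

For acetonitrile, the conductor-like model raises the barrier by 0.6 kcal/mol; SMD raises it by 0.7 kcal/mol.

For toluene, the conductor-like model raises the barrier by 0.3 kcal/mol; SMD raises it by 0.4 kcal/mol: both count as about the same as in the gas phase.

In the conductor-like model the barrier comes out about the same in acetonitrile and in toluene: 0.3 kcal/mol apart.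

Charges are IAO charges.

The labelled atoms are the alkyne carbons C1 and C3, the carbon C2 that bears the two cyanomethyl groups, the sulfur S5 and the oxygen O6; at them C2-C3 and O6-C1 form, C2-S5 drops to a single bond, C3-C1 drops to a double bond, and S5-O6 stands as a single bond as drawn on both sides.

At the transition state the labelled atoms bear 0.32 e less charge, signs aside, than at the reactant end of the path.

In every 100 steps computed alike whose labelled atoms bear over 0.10 e less charge, signs aside, at the transition state, acetonitrile in the conductor-like model lowers the barrier in 31, raises it in 33 and leaves it about the same in 36: this step belongs to the 33 with the higher barrier; in SMD acetonitrile raises this step's barrier.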